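`CCC/[C:2]([C:4](C(F)(F)F)=[O:9])=[C:3](\C)[O:1][C:8](C)=O`

On C2 sit a propyl chain and a trifluoroacetyl group, whose carbonyl carbon is C4 and whose carbonyl oxygen is O9. On C3 sit a methyl group and an acetoxy group, joined through O1, whose carbonyl carbon is C8. C2 and C3 share a double bond, and as drawn the acetoxy group and the trifluoroacetyl group stand on one side of it. With the reacting atoms labelled, the step is `CCC/[C:2]([C:4](C(F)(F)F)=[O:9])=[C:3](\C)[O:1][C:8](C)=O>>CCC/[C:2](=[C:4](\C(F)(F)F)[O:9][C:8](C)=O)[C:3](C)=[O:1]`. Reading along the labels, O9 and C8 are the two ends of a chain of five bonds: O9-C4, C4-C2, C2-C3, C3-O1 and O1-C8. A single molecule appears on each side of the arrow, and the two sides are isomers.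

Comparing the two sides, the acetyl unit has left O1 and stands on O9. C8 keeps its methyl group and its own carbonyl oxygen, so this unit passes from one oxygen to the other intact. The rest of the chain answers to that transfer. In the product the carbon-carbon double bond lies between C2 and C4, and the ketone carbonyl lies between C3 and O1. A trifluoromethyl ketone has thus given way to a methyl ketone, and the trifluoromethyl group now stands on a carbon of the double bond, next to the new acetoxy group. As drawn in the product, that acetoxy group and the carbonyl group at C3 stand on one side of the new double bond.

Each number in a solvent rests on single points at the gas-phase geometries, in electronic energy at B3LYP-D3(BJ)/def2-SVP, and is set against the gas phase; the barrier is counted from the minimum at the reactant end of the path; up to 0.5 kcal/mol counts as about the same. For this transfer of the acetyl unit the calculation finds a barrier of 13.3 kcal/mol in the gas phase. The conductor-like model raises the barrier by 0.1 kcal/mol in acetonitrile and raises it by 0.1 kcal/mol in toluene: both count as about the same as in the gas phase. The atoms at issue remain O1, C8 and O9, with the acetyl carbon C8 passing between the two oxygens. SMD lowers the barrier by 0.3 kcal/mol in acetonitrile and lowers it by 0.3 kcal/mol in toluene: both count as about the same as in the gas phase. For each solvent the two continuum models, the conductor-like one and SMD, give barriers within 0.5 kcal/mol of each other. Charges are IAO charges. The labelled atoms are the acetyl carbon C8, the two oxygens O1 and O9, and the carbons C2, C3 and C4 of the chain between them; at these atoms O9-C8 forms, O1-C8 breaks, C4-C2 rises to a double bond, C3-O1 rises to a double bond, O9-C4 drops to a single bond and C2-C3 drops to a single bond. At the transition state the labelled atoms bear 0.13 e more charge, signs aside, than at the reactant end of the path. Take 100 steps computed alike whose labelled atoms bear over 0.10 e more charge, signs aside, at the transition state: acetonitrile in the conductor-like model lowers the barrier in 62 of them, leaves it about the same in 21 and raises it in 17; this step is among the 21 with about the same barrier; in SMD acetonitrile leaves this step's barrier about the same.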